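Bonds to make in `[CH:7]#[N+:3][S-:6].CC(=O)c1ccc([C:5]#[CH:9])cc1>>CC(=O)c1ccc(-[c:5]2[cH:7][n:3][s:6][cH:9]2)cc1`: C7-C5 and S6-C9, the two new links between the partners. As drawn, from left to right, this step is a 1,3-dipolar cycloaddition of a nitrile sulfide to an alkyne. The nitrile sulfide is `[CH:7]#[N+:3][S-:6]`, a three-atom chain of C7, N3 and S6: C7 bears one hydrogen and a triple bond to N3, N3 has the formal plus charge, and S6, at the end of the chain, has the formal minus charge. The alkyne is `CC(=O)c1ccc([C:5]#[CH:9])cc1`: C9 is the terminal carbon and bears one hydrogen, C5 is triple-bonded to C9 and bears the benzene ring, and an acetyl group stands para to C5 on that ring. The product is `CC(=O)c1ccc(-[c:5]2[cH:7][n:3][s:6][cH:9]2)cc1`, an isothiazole with a five-membered ring. Going round it: S6, N3, C7, C5, C9, and back to S6. No bond breaks: C7-N3 and C5-C9 are triple bonds on the left and ring bonds on the right. The formal charges on N3 and S6 are gone in the product. A solvent model enters by single points alone, on the geometries optimised in the gas phase; the zero of every barrier is the separated molecules; the barriers told here are electronic energies, all at B3LYP-D3(BJ)/def2-SVP. For this step a barrier of 6.7 kcal/mol in the gas phase stands beside one of 8.3 kcal/mol in a conductor-like polarizable continuum model of toluene; the shift with the change of medium is +1.6 kcal/mol. With 413 steps of this class counted, the shifts centre on a median of +1.3 kcal/mol, with eight of ten inside +1.0 kcal/mol to +2.0 kcal/mol; this step belongs to those counted and lies within that span. When a further step of the class is taken up, the barrier in the conductor-like model of toluene is estimated as the one in the gas phase plus 1.3 kcal/mol; the margin that goes with the estimate is 0.7 kcal/mol (so far does the span reach from its median); the margin is on the shift alone, not on how true the continuum model is; with 0.7 kcal/mol of margin on 1.3 kcal/mol, eight cases of ten share the sign of the shift, while its size runs from +1.0 kcal/mol to +2.0 kcal/mol. Carried out on this step, the rule gives 6.7 kcal/mol plus 1.3 kcal/mol, that is 8.0 kcal/mol, beside 8.3 kcal/mol computed in the conductor-like model of toluene, so that 0.3 kcal/mol lies between the two, inside the margin; had nothing been added, 1.6 kcal/mol would lie between the two.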